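`C[c:3]1[n:5][n:7][cH:4][n:1][n:8]1.C[CH:6]=[CH2:11]>>C[C@:3]12[N:5]=[N:7][C@H:4]([N:1]=[N:8]1)[CH2:11][C@@H:6]2C`

`C[c:3]1[n:5][n:7][cH:4][n:1][n:8]1.CCS[CH:6]=[CH2:11]>>CCS[C@H:6]1[C@:3]2(C)[N:5]=[N:7][C@@H:4]([N:1]=[N:8]2)[CH2:11]1`

The pair shown is made of two reactions of a single class: each time, from left to right as drawn, a Diels-Alder reaction of an azine with an alkene or allene.

The methyl member and the ethylthio member have the same azine on the left-hand side: a six-membered ring of C3, N5, N7, C4, N1 and N8, with a methyl group on C3 and a hydrogen on C4. Beside it stands an alkene whose double bond joins C6 to the terminal methylene carbon C11. Each right-hand side is a single bicyclic molecule in which C3 and C4 are the bridgeheads, linked by three two-atom bridges: N5-N7, N8-N1 and C6-C11. Two bonds form, C3-C6 and C4-C11, and no atoms part company. C6-C11 drops to a single bond. In the former azine ring, N5-N7 and N8-N1 rise to double bonds, while C3-N5, C3-N8, N7-C4 and N1-C4 drop to single bonds. The one group that is changed stands on C6: a methyl group in the methyl member, and an ethylthio group, attached through sulfur, in the ethylthio member. On both sides it sits directly on an atom whose bonds change: an alkene carbon on the left-hand side, and a bridge carbon bonded to the bridgehead C3 on the right-hand side.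

A reaction energy is, for both members, the difference between the separate, relaxed molecules of the two sides, left-hand side subtracted from right-hand side; a difference of 1.0 kcal/mol or less is too close to call; above that, the lower reaction energy is the more negative or less positive one; the four numbers rest on the structures optimised in the gas phase; what is compared throughout is the electronic reaction energy at B3LYP-D3(BJ)/def2-SVP. The methyl member has a reaction energy of -22.6 kcal/mol in the gas phase, the ethylthio member one of -20.9 kcal/mol; the methyl member's reaction energy is the lower of the two, by 1.7 kcal/mol. The methyl member's reaction energy in a conductor-like polarizable continuum model of acetonitrile amounts to -22.3 kcal/mol, the ethylthio member's to -19.2 kcal/mol; the difference comes to 3.1 kcal/mol, and the lower value belongs to the methyl member. Subtracting the methyl member's reaction energy from the ethylthio member's gives the energy of a formal exchange: the ethylthio member's reaction forwards, the methyl member's backwards. On going from the gas phase to the conductor-like model of acetonitrile the reaction energy of the methyl member shifts by +0.3 kcal/mol, the one of the ethylthio member by +1.7 kcal/mol: the difference goes from +1.7 kcal/mol to +3.1 kcal/mol, a change of 1.4 kcal/mol. For this class the count runs over 319 pairs, which draw on 277 reactions: signs aside, the median is 1.5 kcal/mol for a reaction energy's shift and 0.7 kcal/mol for a difference's change, and 1.3 kcal/mol bounds the change in eight pairs out of ten; a lower member is named in the gas phase in 233 pairs; in the conductor-like model of acetonitrile that member stays lower in 207, gives way in none, and the call is too close in 26; the pairs counted for the class include this pair. On a further pair from this class, take the difference as it stands in the gas phase and use that value in the conductor-like model of acetonitrile: eight pairs out of ten stay within 1.3 kcal/mol; the lower member stays the lower in 207 of 233 pairs that can be ranked; one reaction energy alone shifts by 1.5 kcal/mol in the median, at least double the 0.7 kcal/mol of a difference; agreement between the two settings is counted; the accuracy of the continuum model is a separate matter. The rule, applied to this pair, misses by 1.4 kcal/mol, outside the 1.3 kcal/mol allowed; and the methyl member keeps the lower reaction energy from the gas phase to the conductor-like model of acetonitrile.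

How often such an estimate holds was counted on some computed cases of the class; for further cases it may hold less often.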